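In `FC(F)[C:3](=[CH2:7])[CH2:8][O:9][C:1](C(F)(F)F)=[NH:6]>>FC(F)[C:3]([CH2:7][NH:6][C:1](C(F)(F)F)=[O:9])=[CH2:8]`, the bond N6-C7 has to be made and the bond O9-C8 has to be broken. C1 carries the trifluoromethyl group and stands between N6 and O9; C3 carries the difluoromethyl group and stands between C7 and C8. N6-C1 drops to a single bond and C1-O9 rises to a double bond; likewise C3-C7 drops to a single bond and C8-C3 rises to a double bond. The step drawn here, read from left to right, is a [3,3]-sigmatropic rearrangement of an allylic imidate to an amide (the Overman type). The reactant links the reacting atoms in an open chain, from N6 through C1, O9, C8 and C3 to C7. At the saddle point these six atoms form a ring with the chair shape.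

The saddle point and the minima on both sides were optimised at B3LYP-D3(BJ)/def2-SVP, and every other level below is a single point on those structures. Two questions stand open. How high is the barrier at that level, and what is the reaction energy? How far do these two numbers differ at the other levels?

The level is B3LYP-D3(BJ)/def2-SVP in the gas phase, the energies are given in electronic energy and a barrier is counted from the reactant at its lowest located minimum, unless something else is named. The calculation gives a barrier that comes to 31.9 kcal/mol above the reactant at its lowest located minimum, in electronic energy at B3LYP-D3(BJ)/def2-SVP in the gas phase. The two ends of the step are separated by a reaction energy of -20.2 kcal/mol between the reactant and the product, each at its lowest located minimum, in electronic energy at B3LYP-D3(BJ)/def2-SVP in the gas phase.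

The remaining levels can be taken one change at a time, starting at the dispersion term. Taking that term away leaves a barrier that comes to 34.3 kcal/mol above the reactant at its lowest located minimum, in electronic energy at B3LYP/def2-SVP//B3LYP-D3(BJ)/def2-SVP in the gas phase. The same single point yields a reaction energy of -20.1 kcal/mol between the reactant and the product, each at its lowest located minimum, in electronic energy at B3LYP/def2-SVP//B3LYP-D3(BJ)/def2-SVP in the gas phase. At B3LYP-D3(BJ)/def2-SVP, in electronic energy, the D3(BJ) dispersion term lowers the barrier, counted from the reactant at its lowest located minimum, by 2.4 kcal/mol.

Now the basis set changes, with the dispersion term kept. This single point yields a barrier that comes to 30.1 kcal/mol above the reactant at its lowest located minimum, in electronic energy at B3LYP-D3(BJ)/6-31G(d)//B3LYP-D3(BJ)/def2-SVP in the gas phase. For the step as a whole it has a reaction energy of -19.0 kcal/mol between the reactant and the product, each at its lowest located minimum, in electronic energy at B3LYP-D3(BJ)/6-31G(d)//B3LYP-D3(BJ)/def2-SVP in the gas phase. Going from B3LYP-D3(BJ)/def2-SVP to B3LYP-D3(BJ)/6-31G(d)//B3LYP-D3(BJ)/def2-SVP, in electronic energy in the gas phase, lowers the barrier, counted from the reactant at its lowest located minimum, by 1.8 kcal/mol.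

Another functional comes next, with one basis set after the other. Its first single point yields a barrier that comes to 37.9 kcal/mol above the reactant at its lowest located minimum, in electronic energy at M06-2X/6-31G(d)//B3LYP-D3(BJ)/def2-SVP in the gas phase. Beside that barrier stands a reaction energy of -17.0 kcal/mol between the reactant and the product, each at its lowest located minimum, in electronic energy at M06-2X/6-31G(d)//B3LYP-D3(BJ)/def2-SVP in the gas phase. Going from B3LYP-D3(BJ)/def2-SVP to M06-2X/6-31G(d)//B3LYP-D3(BJ)/def2-SVP, in electronic energy in the gas phase, raises the barrier, counted from the reactant at its lowest located minimum, by 6.0 kcal/mol. The second single point yields a barrier that comes to 37.2 kcal/mol above the reactant at its lowest located minimum, in electronic energy at M06-2X/6-311+G(d,p)//B3LYP-D3(BJ)/def2-SVP in the gas phase. Its two ends are separated by a reaction energy of -17.8 kcal/mol between the reactant and the product, each at its lowest located minimum, in electronic energy at M06-2X/6-311+G(d,p)//B3LYP-D3(BJ)/def2-SVP in the gas phase. Going from B3LYP-D3(BJ)/def2-SVP to M06-2X/6-311+G(d,p)//B3LYP-D3(BJ)/def2-SVP, in electronic energy in the gas phase, raises the barrier, counted from the reactant at its lowest located minimum, by 5.3 kcal/mol.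

The final level brings a further functional and a further basis set at once. Here the step has a barrier that comes to 36.0 kcal/mol above the reactant at its lowest located minimum, in electronic energy at ωB97M-V/def2-TZVP//B3LYP-D3(BJ)/def2-SVP in the gas phase. Its two ends are separated by a reaction energy of -18.2 kcal/mol between the reactant and the product, each at its lowest located minimum, in electronic energy at ωB97M-V/def2-TZVP//B3LYP-D3(BJ)/def2-SVP in the gas phase. Going from B3LYP-D3(BJ)/def2-SVP to ωB97M-V/def2-TZVP//B3LYP-D3(BJ)/def2-SVP, in electronic energy in the gas phase, raises the barrier, counted from the reactant at its lowest located minimum, by 4.1 kcal/mol.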